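Student: Which bond closes in this reaction, and how high is the barrier for it?

Tutor: Begin with the groups around the reacting atoms in the drawing: `o1c(nc(n1)-c1ccc([n+](c1)[O-])C(F)(F)F)-c1[c:4]c(OC[CH:9]=[CH2:5])c(c(c1)[N+]([O-])=O)O>>c1c([N+](=O)[O-])c(O)c2[c:4]([C@@H:9](CO2)[CH2:5])c1-c1nc(-c2ccc(C(F)(F)F)[n+](c2)[O-])no1` C4 is a ring carbon that bears no hydrogen and no substituent, and it carries the unpaired electron. One of its ring neighbours bears the oxadiazole ring. The other bears the oxygen of the allyl chain, and beyond that neighbour come the carbons with the hydroxy and nitro groups. The oxygen is joined to a methylene, the methylene is joined to C9, and C9 is double-bonded to the terminal carbon C5. Which atom of that double bond does C4 reach? The drawing says C9, the inner one. C9-C4 forms. C5-C9 becomes single. As drawn, no bond breaks, and in the product C5 is a methylene end with the unpaired electron. In kind, the step is a five-membered ring closure by an aryl radical onto an allyl group.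

How long is the forming bond at the saddle point, and what of C5-C9 there? The calculation finds a C9-C4 length of 2.41 Å at the saddle and C5-C9 at 1.34 Å at the transition state. Beside that picture, the optimised reactant has C5-C9 measuring 1.32 Å at the reactant end. The optimised product has C9-C4 at 1.52 Å at the path's product end and C5-C9 at 1.49 Å at the end of the path.

Now your second question, on the energies: the measure is gas-phase electronic energy, from the minimum at the start of the path. The energies and geometries are those of OrbMol v2, which is a neural network potential. How high does the barrier lie? This step has a barrier of 1.7 kcal/mol. And where does the step end? The computed balance of the step is a -35.0 kcal/mol reaction energy from one end of the path to the other. The path was followed from a single starting conformer. The potential aims to copy ωB97M-V with def2-TZVPD.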